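`N#Cc1ccc([N:2]=[N+:1]=[N-:5])cc1.C/[CH:9]=[CH:3]\CC#N`

The ring of atoms in which the bonds change has five members, N2, N1, N5, C9 and C3, and the reaction as drawn shows them: `N#Cc1ccc([N:2]=[N+:1]=[N-:5])cc1.C/[CH:9]=[CH:3]\CC#N>>C[C@@H:9]1[N:5]=[N:1][N:2](c2ccc(C#N)cc2)[C@@H:3]1CC#N`. The step drawn here, read from left to right, is a 1,3-dipolar cycloaddition of an azide to an alkene.

The azide offers its two end nitrogens, N2 and N5, and the alkene offers C3 and C9. N2-C3 forms and N5-C9 forms, which closes the ring. C3-C9 drops to a single bond, and N2-N1 drops to a single bond. The aryl ring with its cyano group stays on N2, the methyl group stays on C9 and the cyanomethyl group stays on C3. How high is the saddle point of this step? And how does the figure vary with the kind of energy quoted and with the point from which the count starts?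

Unless something else is named, barriers are counted from the separated molecules and given in electronic energy, in the gas phase, at ωB97M-V/def2-TZVP//B3LYP-D3(BJ)/def2-SVP. The calculation gives this step a barrier of 18.9 kcal/mol in electronic energy above the separated molecules at ωB97M-V/def2-TZVP//B3LYP-D3(BJ)/def2-SVP in the gas phase.

What happens as the bare electronic energy is dressed step by step? Zero-point energy comes in next, and the step then shows a barrier of 19.9 kcal/mol in electronic energy with zero-point energy above the separated molecules at ωB97M-V/def2-TZVP//B3LYP-D3(BJ)/def2-SVP in the gas phase.

The enthalpy of activation is the enthalpy difference between the transition state and the starting point of the count, with zero-point and thermal energy included. For this step it appears as a barrier of 19.4 kcal/mol in enthalpy above the separated molecules at ωB97M-V/def2-TZVP//B3LYP-D3(BJ)/def2-SVP in the gas phase.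

Free energy is the next kind, and here the step stands at a barrier of 33.6 kcal/mol in free energy (harmonic, 1 atm) above the separated molecules at ωB97M-V/def2-TZVP//B3LYP-D3(BJ)/def2-SVP in the gas phase. The treatment of low modes is the next thing varied, and it brings a barrier of 34.3 kcal/mol in free energy (low modes after Grimme, 1 atm) above the separated molecules at ωB97M-V/def2-TZVP//B3LYP-D3(BJ)/def2-SVP in the gas phase. The standard state comes last, and the harmonic treatment then brings a barrier of 31.7 kcal/mol in free energy (harmonic, 1 M) above the separated molecules at ωB97M-V/def2-TZVP//B3LYP-D3(BJ)/def2-SVP in the gas phase. The same standard state with the other treatment of low modes brings a barrier of 32.4 kcal/mol in free energy (low modes after Grimme, 1 M) above the separated molecules at ωB97M-V/def2-TZVP//B3LYP-D3(BJ)/def2-SVP in the gas phase.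

From where is the barrier counted? The two partners form a complex at the reactant end of the path, and that minimum is a starting point of its own. Counted from there, the step has a barrier of 24.6 kcal/mol in electronic energy above the complex of the two partners at ωB97M-V/def2-TZVP//B3LYP-D3(BJ)/def2-SVP in the gas phase. For free energy, the same starting point brings a barrier of 29.3 kcal/mol in free energy (harmonic, 1 atm) above the complex of the two partners at ωB97M-V/def2-TZVP//B3LYP-D3(BJ)/def2-SVP in the gas phase.

How far apart do the two starting points lie? Counted from the complex of the two partners the barrier in electronic energy at B3LYP-D3(BJ)/def2-SVP in the gas phase is 7.3 kcal/mol higher than counted from the separated molecules. One caution: in a basis of this size each partner borrows the other's basis functions once the two are close, which lowers the complex and the transition state by a few kcal/mol against the separated molecules (basis-set superposition).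

Where does the step lead? The path ends in a -25.7 kcal/mol reaction energy in electronic energy between the minima at the two ends of the path at ωB97M-V/def2-TZVP//B3LYP-D3(BJ)/def2-SVP in the gas phase. The same path also shows a -21.4 kcal/mol reaction energy in electronic energy between the minima at the two ends of the path at B3LYP-D3(BJ)/def2-SVP in the gas phase.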